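Which bonds have to be made and broken in `C[S@@:9](=[N:2]C(=O)c1ccco1)[C:8](C)(C)[CH3:3]>>C[S:9][NH:2]C(=O)c1ccco1.C[C:8](C)=[CH2:3]`? By the labels, H3-N2 forms, H3-C3 breaks and C8-S9 breaks. C3-C8 rises to a double bond, and N2-S9 drops to a single bond. H3 starts on C3, a methyl carbon attached to C8, and ends on N2. C8 carries two further methyl groups and starts bonded to S9, which keeps its own methyl group. The carbonyl group and the furan ring on N2 stay as drawn on both sides. As drawn, from left to right, this step is a syn elimination of a sulfilimine over five centres, the nitrogen taking the beta hydrogen, giving an alkene and a sulfenamide.

What has to be known about this step? Two things at once: how high the saddle point stands over the reactant, and what separates the two sides. A sceptic adds a third question: how much of each number belongs to the level of theory? The saddle point and the minima on both sides were optimised at B3LYP-D3(BJ)/def2-SVP, and every other level here is a single point on those geometries. The setting, unless another is named: electronic energy, B3LYP-D3(BJ)/def2-SVP, the gas phase, with a barrier measured from the reactant at its lowest located minimum.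

How high, then, is the saddle point? The calculation finds a barrier that comes to 19.7 kcal/mol above the reactant at its lowest located minimum, in electronic energy at B3LYP-D3(BJ)/def2-SVP in the gas phase. And what separates the two sides? Here there is a reaction energy that comes to -4.3 kcal/mol between the separate, relaxed molecules of the two sides, in electronic energy at B3LYP-D3(BJ)/def2-SVP in the gas phase.

What happens once the dispersion term is taken out? That level brings a barrier that comes to 19.6 kcal/mol above the reactant at its lowest located minimum, in electronic energy at B3LYP/def2-SVP//B3LYP-D3(BJ)/def2-SVP in the gas phase. Beside it stands a reaction energy that comes to -13.3 kcal/mol between the separate, relaxed molecules of the two sides, in electronic energy at B3LYP/def2-SVP//B3LYP-D3(BJ)/def2-SVP in the gas phase. What does the term itself contribute to the barrier? At B3LYP-D3(BJ)/def2-SVP, in electronic energy, the D3(BJ) dispersion term moves the barrier, counted from the reactant at its lowest located minimum, by 0.1 kcal/mol: the two values count as about the same.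

Does the basis set matter for this saddle point? With a different one, the computed value is a barrier that comes to 22.9 kcal/mol above the reactant at its lowest located minimum, in electronic energy at B3LYP-D3(BJ)/6-31G(d)//B3LYP-D3(BJ)/def2-SVP in the gas phase. Paired with it is a reaction energy that comes to -1.4 kcal/mol between the separate, relaxed molecules of the two sides, in electronic energy at B3LYP-D3(BJ)/6-31G(d)//B3LYP-D3(BJ)/def2-SVP in the gas phase. How large is the shift? Going from B3LYP-D3(BJ)/def2-SVP to B3LYP-D3(BJ)/6-31G(d)//B3LYP-D3(BJ)/def2-SVP, in electronic energy in the gas phase, raises the barrier, counted from the reactant at its lowest located minimum, by 3.2 kcal/mol.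

And a different functional, on the original basis set? It brings a barrier that comes to 25.1 kcal/mol above the reactant at its lowest located minimum, in electronic energy at ωB97X-D/def2-SVP//B3LYP-D3(BJ)/def2-SVP in the gas phase. Next to that stands a reaction energy that comes to -4.8 kcal/mol between the separate, relaxed molecules of the two sides, in electronic energy at ωB97X-D/def2-SVP//B3LYP-D3(BJ)/def2-SVP in the gas phase. Again the sceptic wants the shift: going from B3LYP-D3(BJ)/def2-SVP to ωB97X-D/def2-SVP//B3LYP-D3(BJ)/def2-SVP, in electronic energy in the gas phase, raises the barrier, counted from the reactant at its lowest located minimum, by 5.4 kcal/mol.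

One check remains, a further basis set for that functional. It brings a barrier that comes to 30.2 kcal/mol above the reactant at its lowest located minimum, in electronic energy at ωB97X-D/def2-TZVP//B3LYP-D3(BJ)/def2-SVP in the gas phase. Its companion is a reaction energy that comes to -1.2 kcal/mol between the separate, relaxed molecules of the two sides, in electronic energy at ωB97X-D/def2-TZVP//B3LYP-D3(BJ)/def2-SVP in the gas phase. Measured against the starting level, going from B3LYP-D3(BJ)/def2-SVP to ωB97X-D/def2-TZVP//B3LYP-D3(BJ)/def2-SVP, in electronic energy in the gas phase, raises the barrier, counted from the reactant at its lowest located minimum, by 10.5 kcal/mol.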